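`C=C[C:2]#[N+:1][O-:6].CC(C)(C)[C:4]#[CH:7]>>C=C[c:2]1[n:1][o:6][cH:7][c:4]1C(C)(C)C`

`C=C[C:2]#[N+:1][O-:6].CCO[C:4]#[CH:7]>>C=C[c:2]1[n:1][o:6][cH:7][c:4]1OCC`

As drawn, from left to right, either reaction is a 1,3-dipolar cycloaddition of a nitrile oxide to an alkyne.

One group separates the two drawings: the alkyne carries a tert-butyl group in the tert-butyl member and an ethoxy group in the ethoxy member. The nitrile oxide is the same molecule in both. Its chain runs from a vinyl group to C2, which is triply bonded to N1, and N1 is bonded to O6. N1 carries the positive formal charge and O6 the negative one. The alkyne is terminal, with a triple bond C4-C7: C7 bears a hydrogen and C4 bears the group that varies. In both members two bonds form, C2-C4 and O6-C7, and they close a ring of five atoms: C2, N1, O6, C7 and C4. Neither drawing breaks a bond outright; C2-N1 and C4-C7, triple in the reactants, end up as ring bonds. The varied group stands directly on C4, one of the atoms that takes a new bond. Through its quaternary carbon in the tert-butyl member and through its oxygen in the ethoxy member, it is joined to that atom. The products are isoxazoles, with the vinyl group on C2, the varied group on C4 and the hydrogen on C7.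

One set of geometries, from the gas phase, serves both media; the zero of both barriers is the separated molecules; no lower barrier is named where the two lie within 1.0 kcal/mol; every barrier below is an electronic energy at B3LYP-D3(BJ)/def2-SVP.

In the gas phase the barrier is 15.1 kcal/mol for the tert-butyl member and 11.4 kcal/mol for the ethoxy member; the ethoxy member's is the lower by 3.7 kcal/mol.

The tert-butyl member comes to a barrier of 16.3 kcal/mol in a conductor-like polarizable continuum model of toluene, the ethoxy member to one of 12.9 kcal/mol; the gap is 3.4 kcal/mol, and the lower barrier is the ethoxy member's.

The tert-butyl member's barrier moves by +1.2 kcal/mol from the gas phase to the conductor-like model of toluene, the ethoxy member's by +1.5 kcal/mol; the ethoxy member's barrier less the tert-butyl member's makes a gap of -3.7 kcal/mol before the change and of -3.4 kcal/mol after, a move of 0.3 kcal/mol.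

Among 342 counted pairs that 234 reactions of the class form, the median size of a barrier's move is 1.1 kcal/mol, that of a gap's move 0.2 kcal/mol; 0.5 kcal/mol or less is the move of eight gaps in ten; 180 of the pairs have a gap that is called in the gas phase: in the conductor-like model of toluene the order is kept in 162 of these, turned round in none and too close to call in 18; this pair is among those counted.

As for a further pair of this class, the gap in the conductor-like model of toluene is estimated as the gap in the gas phase, plus or minus 0.5 kcal/mol in eight cases of ten; a single barrier is another matter: its median move, 1.1 kcal/mol, is at least twice the gap's, 0.2 kcal/mol; these numbers are on the change of medium alone, not on how true the continuum model is.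

For this pair the gap's move is 0.3 kcal/mol: within the 0.5 kcal/mol that covers eight cases of ten; the pair's order holds: the ethoxy member has the lower barrier in the gas phase and in the conductor-like model of toluene.

How often such an estimate holds was counted on some computed cases of the class; for further cases it may hold less often.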